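Which bonds change when tert-butyl azide meets allyl methyl ether, and how high is the barrier?

Start with the groups on the reacting atoms, as the drawing has them: `CC(C)(C)[N:1]=[N+:9]=[N-:7].COC[CH:6]=[CH2:4]>>COC[C@H:6]1[N:1](C(C)(C)C)[N:9]=[N:7][CH2:4]1`. The step drawn here, read from left to right, is a 1,3-dipolar cycloaddition of an azide to an alkene.

The azide is a chain of three nitrogens, N1, N9 and N7. N1 carries the tert-butyl group, N9 has the formal positive charge and N7 the formal negative one. In the alkene, C6 carries one hydrogen and the methoxymethyl group, and C4 is a methylene end with two hydrogens. The two ends of the azide chain join the two ends of the double bond: N1-C6 forms and N7-C4 forms. C6-C4 drops to a single bond, and N1-N9 drops to a single bond. The product `COC[C@@H:6]1[CH2:4][N:7]=[N:9][N:1]1C(C)(C)C` is a ring of five atoms with no formal charges, and C6 is a stereocentre in it. The tert-butyl group on N1 and the methoxymethyl group on C6 stand on neighbouring ring atoms, and C4 is a ring methylene between C6 and N7.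

Every barrier is taken from the separated molecules; a solvent model enters by single points alone, on the geometries optimised in the gas phase; every barrier here is an electronic energy at B3LYP-D3(BJ)/def2-SVP. This step's barrier stands at 12.3 kcal/mol in the gas phase and at 13.4 kcal/mol in a conductor-like polarizable continuum model of toluene: a change of +1.1 kcal/mol. In the class as counted, 759 steps, the barrier shifts by a median of +0.9 kcal/mol, in eight of ten steps by +0.4 kcal/mol to +1.6 kcal/mol; this step belongs to those counted and lies within that span. As for a further step of this class, the barrier in the gas phase plus 0.9 kcal/mol serves as the estimate of the one in the conductor-like model of toluene; the margin on that is 0.7 kcal/mol, the span's greatest distance from the median; the margin tells how well the one medium's barrier can stand in for the other's, nothing on the continuum model's accuracy; more than half of the median shift is margin here (0.7 kcal/mol of 0.9 kcal/mol): the direction carries to a further step, the size much less so. Worked through for this step, 12.3 kcal/mol plus 0.9 kcal/mol equals 13.2 kcal/mol; in the conductor-like model of toluene the calculation finds 13.4 kcal/mol, a distance of 0.2 kcal/mol, inside the margin; with nothing added the gap would be 1.1 kcal/mol. With the geometries unchanged, a better level, ωB97M-V/def2-TZVP, gives this step a gas-phase barrier of 19.5 kcal/mol.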